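`CC(=O)[C:6]#[N+:4][O-:8].C[C:9](C)=[N:7]C(F)(F)F`

An acetyl group sits on C6 of `CC(=O)[C:6]#[N+:4][O-:8]`, the carbon joined to N4, and N4 in turn carries O8; as drawn, N4 bears the positive formal charge and O8 the negative one. In `C[C:9](C)=[N:7]C(F)(F)F`, two methyl groups sit on C9 and a trifluoromethyl group sits on N7, the two ends of the carbon-nitrogen double bond. As drawn, the step reads `CC(=O)[C:6]#[N+:4][O-:8].C[C:9](C)=[N:7]C(F)(F)F>>CC(=O)[C:6]1=[N:4][O:8][C:9](C)(C)[N:7]1C(F)(F)F`. As drawn, from left to right, this step is a 1,3-dipolar cycloaddition of a nitrile oxide to an imine.

Reading the two sides against each other, C6-N7 and O8-C9 are the two new bonds. The product holds a five-membered ring of C6, N4, O8, C9 and N7, with the acetyl group on C6, the two methyl groups on C9 and the trifluoromethyl group on N7. C6-N4 is drawn triple on the left and double on the right, and N7-C9 drops to a single bond. At the saddle point the reacting atoms form a ring of five atoms.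

That saddle point and the minima on both sides were optimised at B3LYP-D3(BJ)/def2-SVP in the gas phase, and every other level discussed here is a single point on those structures. How high does the barrier stand at the level of the geometry? What reaction energy belongs to the step there? And how far does each number differ when other levels are applied to the identical structures?

Unless something else is named, an energy here is an electronic energy at B3LYP-D3(BJ)/def2-SVP in the gas phase and a barrier is counted from the separated molecules. For the saddle point, the calculation gives a barrier of 5.2 kcal/mol above the separated molecules, in electronic energy at B3LYP-D3(BJ)/def2-SVP in the gas phase. The step as a whole carries a -39.6 kcal/mol reaction energy between the separate, relaxed molecules of the two sides, in electronic energy at B3LYP-D3(BJ)/def2-SVP in the gas phase.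

Four further levels remain, and they are taken one functional after another, one basis set after another. The single point with B3LYP/6-31G(d) yields a barrier of 12.2 kcal/mol above the separated molecules, in electronic energy at B3LYP/6-31G(d)//B3LYP-D3(BJ)/def2-SVP in the gas phase. With B3LYP-D3(BJ)/def2-SVP as the reference, B3LYP/6-31G(d)//B3LYP-D3(BJ)/def2-SVP gives a barrier, counted from the separated molecules, that is 7.0 kcal/mol higher, in electronic energy in the gas phase. For the two sides of the step, the same structures give a -33.3 kcal/mol reaction energy between the separate, relaxed molecules of the two sides, in electronic energy at B3LYP/6-31G(d)//B3LYP-D3(BJ)/def2-SVP in the gas phase.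

The next single point uses B3LYP-D3(BJ)/def2-TZVP, and the saddle point then stands at a barrier of 10.5 kcal/mol above the separated molecules, in electronic energy at B3LYP-D3(BJ)/def2-TZVP//B3LYP-D3(BJ)/def2-SVP in the gas phase. With B3LYP-D3(BJ)/def2-SVP as the reference, B3LYP-D3(BJ)/def2-TZVP//B3LYP-D3(BJ)/def2-SVP gives a barrier, counted from the separated molecules, that is 5.3 kcal/mol higher, in electronic energy in the gas phase. The step itself carries a -31.4 kcal/mol reaction energy between the separate, relaxed molecules of the two sides, in electronic energy at B3LYP-D3(BJ)/def2-TZVP//B3LYP-D3(BJ)/def2-SVP in the gas phase.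

With PBE0-D3(BJ)/def2-TZVP, the calculation arrives at a barrier of 10.5 kcal/mol above the separated molecules, in electronic energy at PBE0-D3(BJ)/def2-TZVP//B3LYP-D3(BJ)/def2-SVP in the gas phase. With B3LYP-D3(BJ)/def2-SVP as the reference, PBE0-D3(BJ)/def2-TZVP//B3LYP-D3(BJ)/def2-SVP gives a barrier, counted from the separated molecules, that is 5.3 kcal/mol higher, in electronic energy in the gas phase. Its figure for the two sides is a -39.3 kcal/mol reaction energy between the separate, relaxed molecules of the two sides, in electronic energy at PBE0-D3(BJ)/def2-TZVP//B3LYP-D3(BJ)/def2-SVP in the gas phase.

The remaining single point, with M06-2X/6-31G(d), returns a barrier of 7.4 kcal/mol above the separated molecules, in electronic energy at M06-2X/6-31G(d)//B3LYP-D3(BJ)/def2-SVP in the gas phase. The two sides of the step stand at a -49.3 kcal/mol reaction energy between the separate, relaxed molecules of the two sides, in electronic energy at M06-2X/6-31G(d)//B3LYP-D3(BJ)/def2-SVP in the gas phase. With B3LYP-D3(BJ)/def2-SVP as the reference, M06-2X/6-31G(d)//B3LYP-D3(BJ)/def2-SVP gives a barrier, counted from the separated molecules, that is 2.2 kcal/mol higher, in electronic energy in the gas phase.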